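Read as drawn, `C[C@:9]1([CH:8]=O)[CH:3]=[CH:6][CH:4]=[C:5]1C1CC1>>C[C:9]1=[C:5](C2CC2)[CH:4]=[CH:6][C@@H:3]1[CH:8]=O` starts from a ring carbon, C9, that carries a methyl group and a formyl group, with C8 as the formyl carbon, while the neighbouring ring carbon C5 carries a cyclopropyl group. The step drawn here, read from left to right, is a [1,5]-sigmatropic shift of an acyl group around a cyclopentadiene ring.

The reactant has a five-membered carbocycle. C9 is its one saturated ring carbon, and its four neighbours are all carbons: C3, C5, C8 and the methyl carbon. The other four ring atoms make up the diene: C3 is double-bonded to C6, C4 is double-bonded to C5, and a single bond joins C6 to C4. C3, C6 and C4 each bear one hydrogen. C5 bears the cyclopropyl group, attached through one of that group's three carbons. C8 bears its hydrogen and its oxygen on both sides of the reaction, so the formyl group stays intact. C3 and C5 are the two ring neighbours of C9, and the formyl group ends up on C3. The C8-C9 bond breaks and the C8-C3 bond forms. In the same step, C9-C5 rises to a double bond and C6-C4 rises to a double bond, while C3-C6 drops to a single bond and C4-C5 drops to a single bond. In the product `C[C:9]1=[C:5](C2CC2)[CH:4]=[CH:6][C@@H:3]1[CH:8]=O`, the saturated ring carbon is C3, which bears a hydrogen and the formyl group, and the methyl and cyclopropyl groups stand on the two ends of the new double bond between C9 and C5. C9 is a stereocentre in the reactant, and C3 is one in the product.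

On geometries from B3LYP-D3(BJ)/def2-SVP throughout: electronic energies in the gas phase, with barriers from the reactant at its lowest located minimum. At M06-2X/def2-TZVP this step's barrier is 13.7 kcal/mol, at ωB97M-V/def2-TZVP 15.5 kcal/mol: a move by +1.8 kcal/mol. Its class, 136 steps computed alike, has a median of +1.6 kcal/mol for that change, with eight of ten from +1.2 kcal/mol to +1.9 kcal/mol: this step lies inside that span. Add the class's median to a barrier at M06-2X/def2-TZVP: in eight of ten or more of these steps the sum lay within 0.4 kcal/mol of the barrier at ωB97M-V/def2-TZVP; on a next step of the class allow for as much. This step's own sum, 15.3 kcal/mol, misses its barrier at ωB97M-V/def2-TZVP by 0.2 kcal/mol: within the allowance; taken as it is, the barrier at M06-2X/def2-TZVP misses that at ωB97M-V/def2-TZVP by 1.8 kcal/mol; this step is itself among the 136 steps counted.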